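The forecaster had the two drawn molecules, the product, the list of bonds that change, and the shape of the transition state: a ring of six reacting atoms, endo, with the aldehyde's carbonyl group turned s-cis to the reacting double bond beside it. It had no energy, no length and no bond order to lean on. In the naming used here, partner A is `Cl[c:3]1[cH:7][cH:6][cH:5]o1`, which bears C3, C5, C6 and C7, and partner B is `[CH2:1]=[C:2](F)C=O`, which bears C1 and C2. The whole step, with labels, is `Cl[c:3]1o[cH:5][cH:6][cH:7]1.O=C[C:2](F)=[CH2:1]>>O=C[C@:2]1(F)[C@@:3]2(Cl)O[C@H:5]([CH:6]=[CH:7]2)[CH2:1]1`.

Reading the drawing is simple enough. C3 carries the chlorine and C5 carries a hydrogen, and both flank the ring oxygen of the five-membered ring. C2 carries the fluorine and the aldehyde group, and C1 is a plain methylene end. C3-C2 forms and C5-C1 forms, and the ring oxygen becomes a bridge in the bicyclic product. C7-C6 rises to a double bond, while C2-C1, C3-C7 and C5-C6 drop to single bonds.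

On the two new bonds, the forecaster reasoned that they should differ clearly in length at the transition state. It expected C5-C1 to be the shorter of the two, since to the forecaster it joins an unsubstituted ring carbon to the open, electron-poor methylene end. It expected C3-C2 to trail, because the forecaster thought that both of its carbons are loaded with substituents and that the pairing is electronically the poorer one.

On the barrier, the forecaster argued that the five-membered ring should be a reluctant partner, since it would have to give up its cyclic stabilisation. The chlorine was thought to pull some electron density out of that ring. The forecaster judged that the aldehyde group should help the other partner, and that the fluorine would add only a small further pull. It also reasoned that the s-cis form would cost a little against the more stable form of the free molecule, and that attraction between the two polarizable partners should take something off again. Weighing these, the forecaster concluded that the barrier should be middling. The forecaster assumed that the reaction would release only a small amount of energy, so it expected a transition state in the middle region of the path.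

Now to what the calculation gives, starting with geometry. The optimised saddle point has C3-C2 at 2.58 Å at the transition state. For this bond, the forecast of 2.45 Å for C3-C2 came out 0.13 Å too short, which counts as a hit. The other new bond appears as C5-C1 at 1.86 Å. The forecast of 2.12 Å for C5-C1 came out 0.26 Å too long. For reference, the finished adduct has C3-C2 at 1.59 Å at the product end of the path and C5-C1 at 1.57 Å.

Lengths tell only part of how far a bond has come. A word on terms: by bond order is meant the Wiberg bond order in the IAO basis, by charge the IAO charge, at B3LYP-D3(BJ)/def2-SVP. On that measure, C3-C2 stands at 20% of its change in bond order at the transition state, and C5-C1 stands at 62% of its change in bond order. Across the pair, the two forming bonds have made 41% of their change in bond order on average. On where the saddle point lies along the path, the blind forecast that the transition state would be central holds: this is a central transition state.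

Electrons also move between the two molecules on the way up: partner A has given up 0.21 e of charge at the transition state. The frontier orbitals can be set beside that number, and here the gap from the HOMO of partner A to the LUMO of partner B at B3LYP-D3(BJ)/def2-SVP, 4.0 eV, is smaller than the gap from the HOMO of partner B to the LUMO of partner A at B3LYP-D3(BJ)/def2-SVP, 7.6 eV.

That leaves the energies. The convention is this: what follows is electronic energy at B3LYP-D3(BJ)/def2-TZVP on geometries from B3LYP-D3(BJ)/def2-SVP in the gas phase wherever nothing else is named, with each barrier counted from the separated molecules. The price of bending each molecule into shape was worked out separately, and the 17.6 kcal/mol of electronic energy to distort partner A, the 13.6 kcal/mol of electronic energy to distort partner B and the electronic interaction energy of -18.1 kcal/mol between them add up to the barrier of 13.1 kcal/mol in electronic energy above the separated molecules at B3LYP-D3(BJ)/def2-SVP in the gas phase. The product side comes out with a -5.5 kcal/mol reaction energy in electronic energy between the separate, relaxed molecules of the two sides at B3LYP-D3(BJ)/def2-TZVP//B3LYP-D3(BJ)/def2-SVP in the gas phase. The climb itself is a barrier in electronic energy above the separated molecules at B3LYP-D3(BJ)/def2-TZVP//B3LYP-D3(BJ)/def2-SVP in the gas phase that comes to 16.2 kcal/mol. Against that figure, the blind forecast of 17.5 kcal/mol for the barrier in electronic energy above the separated molecules at B3LYP-D3(BJ)/def2-TZVP//B3LYP-D3(BJ)/def2-SVP in the gas phase came out 1.3 kcal/mol too high, which counts as a hit. With the geometries unchanged, a better level, ωB97M-V/def2-TZVP, gives this step a barrier of 19.1 kcal/mol and a reaction energy of -15.6 kcal/mol.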